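`C[Si](C)(C)O[CH2:2][CH2:1][S@@:3](C)=[O:5]`

Three bonds are at stake in this step: H2-O5 forms, while H2-C2 and C1-S3 break. The reaction as drawn is `C[Si](C)(C)O[CH2:2][CH2:1][S@@:3](C)=[O:5]>>C[S:3][OH:5].C[Si](C)(C)O[CH:2]=[CH2:1]`. As drawn, from left to right, this step is a sulfoxide syn elimination. The reactant `C[Si](C)(C)O[CH2:2][CH2:1][S@@:3](C)=[O:5]` is a single molecule, and no ring stands in any of the drawn structures. C2 carries the trimethylsilyloxy group and the hydrogen H2, and it is joined to the methylene carbon C1. C1 is bonded to the sulfur S3, which bears a methyl group and the oxygen O5, the sulfur being a stereocentre as drawn. The two bonds that break start from neighbouring carbons, C2 and C1, and the bond that forms ends on O5, an atom attached to S3. H2 has to pass from carbon to oxygen, and S3 has to leave C1 with O5 still attached. The drawn products are `C[S:3][OH:5]`, in which S3 keeps its methyl group and O5 now carries the former H2, and `[CH2:1]=[CH:2]O[Si](C)(C)C`, in which C2 keeps the trimethylsilyloxy group. In that second product C2-C1 rises to a double bond. C2 carries two hydrogens in the reactant and one in this product, whereas C1 carries two in both. O5 is drawn doubly bonded to S3 in the reactant and singly bonded in the product that holds it. The silicon end of the molecule is drawn alike on both sides.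

Throughout, the bond orders are of Wiberg's kind, in the IAO basis and the charges are IAO charges. What follows is electronic energy at B3LYP-D3(BJ)/def2-SVP in the gas phase wherever nothing else is named, with each barrier counted from the minimum at the reactant end of the path. The atoms to watch on the path are H2, C2, O5, C1 and S3. At 3% of the stretch of the path in which the bonds change the electronic energy at B3LYP-D3(BJ)/def2-SVP in the gas phase is 7.3 kcal/mol above the minimum at the reactant end of the path, with H2-O5 at 2.00 Å (bond order 0.04), H2-C2 at 1.11 Å (0.89), C1-S3 at 2.04 Å (0.78). Along the path the bonds change in one stage. Where does the transition state lie? The transition state lies at 56% of the stretch of the path in which the bonds change. Which lengths and bond orders do H2-O5, H2-C2 and C1-S3 have at that point? At 56% of the stretch of the path in which the bonds change the electronic energy at B3LYP-D3(BJ)/def2-SVP in the gas phase is 27.3 kcal/mol above the minimum at the reactant end of the path, with H2-O5 at 1.30 Å (bond order 0.39), H2-C2 at 1.32 Å (0.48), C1-S3 at 2.46 Å (0.39). How high is the barrier? The step faces a barrier in electronic energy above the minimum at the reactant end of the path at B3LYP-D3(BJ)/def2-SVP in the gas phase that comes to 27.3 kcal/mol. Beside it stands a barrier in electronic energy above the minimum at the reactant end of the path at ωB97M-V/def2-TZVP//B3LYP-D3(BJ)/def2-SVP in the gas phase that comes to 40.1 kcal/mol. How far have the changing bonds come at the transition state? Judged by how far the bond changes have come at the transition state, 50% on average (under 40% early, over 60% late), the transition state is central; the per cent of the stretch says where it lies on the way, which is another measure. At H2, H2-C2 and H2-O5 are about equally far along at the transition state. The next bond to look at is H2-O5. At 74% of the stretch of the path in which the bonds change the electronic energy at B3LYP-D3(BJ)/def2-SVP in the gas phase is 17.3 kcal/mol above the minimum at the reactant end of the path, with H2-O5 at 1.00 Å (bond order 0.74), H2-C2 at 1.71 Å (0.12), C1-S3 at 2.54 Å (0.15). At 74% of that stretch the path is not yet at its end: the energy there lies 17.4 kcal/mol above the minimum at the product end of the path. The step has a reaction energy in electronic energy between the minima at the two ends of the path at B3LYP-D3(BJ)/def2-SVP in the gas phase that comes to -0.1 kcal/mol. The def2-SVP basis is too small for the bonds of oxidised sulfur. On the same geometries the more reliable ωB97M-V/def2-TZVP gives this step a reaction energy of +9.9 kcal/mol. In electronic energy the step is therefore uphill, not downhill.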